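The first thought of the forecaster on seeing the structures was how well the two molecules should suit each other. The step as drawn is `[CH:3]#[N+:5][CH2-:4].FC(F)(F)[C:2]#[C:7]C(F)(F)F>>FC(F)(F)[C:2]1=[C:7](C(F)(F)F)[CH2:4][N:5]=[CH:3]1`. As drawn, from left to right, this step is a 1,3-dipolar cycloaddition of a nitrile ylide to an alkyne. Partner A is `[CH:3]#[N+:5][CH2-:4]`, which bears C3, C4 and N5, and partner B is `FC(F)(F)[C:2]#[C:7]C(F)(F)F`, which bears C2 and C7.

The drawing can be read before anything is computed. In partner A, C3 bears one hydrogen and is joined to N5 by a triple bond, N5 carries a formal positive charge, and C4 bears two hydrogens and a formal negative charge. In partner B, C2 and C7 are joined by a triple bond, and each carries a trifluoromethyl group. The product is drawn with a five-membered ring. Two bonds form, C3-C2 and C4-C7. In the product, C2 and C7 are joined by a double bond, N5 and C3 by a double bond, and N5 and C4 by a single bond.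

The forecaster pictured partner A as a strongly nucleophilic dipole. Its highest occupied orbital was expected to lie high in energy, with the largest coefficient on C4, a placement that is probably mistaken, since in a simple nitrile ylide that coefficient usually lies on the nitrile-type carbon, C3. The two trifluoromethyl groups of partner B were expected to make the alkyne strongly electron-poor and to give it a low-lying empty orbital. The forecaster reasoned that this pairing should leave a small orbital energy gap and therefore a low barrier above the complex of the two partners. It reasoned that C4-C7 should be the shorter forming bond at the transition state, because it judged, probably mistakenly, that C4 rather than C3 was the more nucleophilic end of the dipole. C3-C2 was expected to be the longer one, since on the same premise the forecaster thought C3 the less nucleophilic, nitrile-type carbon. The forecaster concluded that the transition state should be early, with the ring still far from formed.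

What do the forming bonds look like at the saddle point of the path? The optimised structure has C3-C2 at 2.49 Å at the transition state. The forecast of 2.55 Å for C3-C2 came out 0.06 Å too long, which counts as a hit. The second new bond appears in the same structure with C4-C7 at 2.71 Å. The forecast of 2.20 Å for C4-C7 came out 0.51 Å too short. Side by side, C3-C2 at the transition state, 2.49 Å, is shorter than C4-C7, 2.71 Å. For scale, the optimised product has C3-C2 at 1.48 Å at the product end of the path and C4-C7 at 1.50 Å.

How much bonding is present at those distances? For this question and the next, charges are IAO charges and bond orders are Wiberg bond orders in the IAO basis, at B3LYP-D3(BJ)/def2-SVP. The calculation describes the two new contacts as C3-C2 with a bond order of 0.16 at the transition state and C4-C7 with a bond order of 0.12. The bond order of C3-C2 at the transition state, 0.16, and that of C4-C7, 0.12, are about the same. Measured against the product, C3-C2 has covered 12% of the way to its product bond order at the transition state, and C4-C7 has covered 10% of the way to its product bond order. At the transition state, C3-C2 and C4-C7 are about equally far along. On average the two forming bonds stand at 11% of their change in bond order at the transition state. The blind forecast that the transition state would be early holds: the transition state is early. The bonds already present in the partners come in with C2-C7 with a bond order of 2.62 at the transition state and N5-C4 with a bond order of 1.55.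

How much charge has crossed between the two molecules at that point? In the computed structure, partner A has given up 0.17 e of charge at the transition state, and partner B has taken up 0.17 e of charge at the transition state. One end of the chain in partner A shows -0.19 e on C3 at the reactant end of the path, then -0.13 e on C3 at the transition state. The other end of that chain shows -0.28 e on C4 at the reactant end of the path, then -0.24 e on C4 at the transition state. One carbon of the triple bond in partner B shows -0.03 e on C2 at the reactant end of the path, then -0.05 e on C2 at the transition state. Its neighbour shows -0.06 e on C7 at the reactant end of the path, then -0.10 e on C7 at the transition state.

Energies come in at this stage, and what follows is electronic energy at ωB97M-V/def2-TZVP on geometries from B3LYP-D3(BJ)/def2-SVP in the gas phase, with each barrier counted from the complex of the two partners, wherever nothing else is named. What does reaching this geometry cost each molecule? The calculation assigns an electronic distortion energy of partner A of 4.1 kcal/mol at B3LYP-D3(BJ)/def2-SVP in the gas phase. Beside it stands an electronic distortion energy of partner B of 5.3 kcal/mol at B3LYP-D3(BJ)/def2-SVP in the gas phase. Against these two costs stands an electronic interaction energy of -14.7 kcal/mol between the two distorted partners at the transition state at B3LYP-D3(BJ)/def2-SVP in the gas phase. The far end of the path lies at a reaction energy of -100.9 kcal/mol between the minima at the two ends of the path, in electronic energy at ωB97M-V/def2-TZVP//B3LYP-D3(BJ)/def2-SVP in the gas phase.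

How high, then, is the saddle point itself? One set of structures, the saddle point and the minima on both sides as optimised at B3LYP-D3(BJ)/def2-SVP, gives a barrier in electronic energy above the complex of the two partners in the gas phase of 1.1 kcal/mol at B3LYP-D3(BJ)/def2-SVP, 2.0 kcal/mol at M06-2X/def2-TZVP, 1.8 kcal/mol at ωB97X-D/6-311+G(d,p), 2.1 kcal/mol at ωB97X-D/def2-SVP and 1.8 kcal/mol at ωB97M-V/def2-TZVP. The blind forecast of 7.0 kcal/mol for the barrier in electronic energy above the complex of the two partners at ωB97M-V/def2-TZVP//B3LYP-D3(BJ)/def2-SVP in the gas phase came out 5.2 kcal/mol too high.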